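The bonds to be broken in `CC(C)O[C:1]1=[C:5](Cl)[C:9](=[O:4])[C:8](=[O:10])[O:3]1>>CC(C)O[C:1]([C:5](Cl)=[C:9]=[O:4])=[O:3].[C-:8]#[O+:10]` are two, O3-C8 and C8-C9, and no bond has to be made between atoms that are not already joined. The step drawn here, read from left to right, is a loss of carbon monoxide from a furan-2,3-dione to an alpha-oxoketene.

The reactant, `CC(C)O[C:1]1=[C:5](Cl)[C:9](=[O:4])[C:8](=[O:10])[O:3]1`, is a five-membered ring of C1, C5, C9, C8 and O3, with a double bond between C1 and C5. C1 carries the isopropoxy group and is bonded to the ring oxygen O3. C5 carries a chlorine atom. C9 and C8 are both carbonyl carbons and are bonded directly to each other: O4 is the carbonyl oxygen on C9, and O10 is the carbonyl oxygen on C8. The bond O3-C8 therefore joins a carbonyl carbon to the ring oxygen, whose other neighbour is the carbon with the isopropoxy group. The bond C8-C9 joins the two carbonyl carbons, and the neighbour of C9 on its other side is the carbon with the chlorine atom.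

Both bonds that break are ring bonds at C8, so the ring opens and C8 departs with O10 as carbon monoxide, `[C-:8]#[O+:10]`, drawn with a formal negative charge on C8 and a formal positive charge on O10. What stays behind is the open chain `CC(C)O[C:1]([C:5](Cl)=[C:9]=[O:4])=[O:3]`. In it, O3 is the carbonyl oxygen of an ester group on C1, the isopropoxy group remains on C1, and C5, still bearing its chlorine atom, stands between C1 and the ketene carbon C9.

The remaining bonds change their order as drawn. O3-C1 rises to a double bond. C5-C1 drops to a single bond. C9-C5 rises to a double bond. C8-O10 goes from the double bond of the ring carbonyl to the triple bond drawn for carbon monoxide. C9-O4 is drawn double on both sides, and the drawings alone show no change there.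

The drawings fix the two ends of the path and leave its middle open. How far have the two breaking bonds come at the saddle point, and which of them is the further along?

Counted from the minimum at the reactant end of the path, the energies are electronic, at B3LYP-D3(BJ)/def2-SVP in the gas phase; how far a bond has come is measured by the share made of its change in Wiberg bond order from end to end of the path. This step's barrier is 21.1 kcal/mol and its reaction energy +11.5 kcal/mol. The saddle point in numbers: O3-C8 2.14 Å (bond order 0.20) and C8-C9 2.05 Å (bond order 0.37). At the saddle point the two breaking bonds have come 69% of their way on the mean; its class, 158 steps computed alike, has a median of 69%, with eight of ten from 65% to 74%: this step lies inside that span. Halved at the median of their reaction energies, +18.8 kcal/mol, these steps show a median of 67% at the saddle points of the less uphill half and of 72% in the other half: in this class the bonds have come less far at the saddle points of the less uphill steps; this step is of the less uphill half. Its class beside two others computed alike, in the order of their median reaction energies; each gives that median and the median of how far the bonds have come at the saddle points: 57 steps of the kind a 1,3-dipolar cycloaddition of an azomethine imine to an alkyne: -58.7 kcal/mol, 24%; 195 steps of the kind a rearrangement of an isocyanide to a nitrile: -19.3 kcal/mol, 61%; this step's own class, 158 steps: +18.8 kcal/mol, 69%. Over the steps of this step's class the bond in O3-C8's place is the further along at the saddle point in 78 of every 100, the one in C8-C9's place in 0; in 22 the two are level or no call can be made; in this step O3-C8 is the further along. Eight of ten or more of the steps of this step's class keep within 5 points of its median; allow for as much on a next step of the class; less far the less uphill that next step is.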